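`Clc1cccc(/[CH:8]=[CH:4]/[CH2:9][O:7][C:6]#[N:1])c1`

N1-C8 forms and O7-C9 breaks: those are the two bonds to keep in view in this step. Around them, C6-O7 rises to a double bond, C9-C4 rises to a double bond, C4-C8 drops to a single bond, and N1-C6 drops from a triple to a double bond.

Now the reactant, with its labels: `Clc1cccc(/[CH:8]=[CH:4]/[CH2:9][O:7][C:6]#[N:1])c1`. Reading along the chain from the aryl ring: C8 is an alkene carbon with one hydrogen, joined directly to that ring. C4 is the other alkene carbon, also with one hydrogen, and the alkene is drawn trans. C9 is a methylene carbon, bonded to C4 and O7. O7 carries C6, and C6 is triply bonded to the terminal atom N1. O7, C6 and N1 make up the cyanate group. The aryl group is a benzene ring with a chlorine atom meta to the chain. Among the reacting atoms, C8 is the only one carrying a group other than hydrogen, and that group is the aryl ring.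

The product, with its labels: `Clc1cccc([C@@H:8]([N:1]=[C:6]=[O:7])[CH:4]=[CH2:9])c1`. C8 is now a saturated carbon with four different partners: a hydrogen, the aryl ring, N1 and C4. It is drawn with one defined configuration. N1, C6 and O7 make up the isocyanate group, with O7 as its terminal atom. C4 and C9 make up a vinyl group, with C9 as the methylene end. The aryl ring stays on C8, and its chlorine stays meta. At the transition state the reacting atoms form a ring of six atoms: N1, C6, O7, C9, C4 and C8.

A card of this reaction's class is counted over 46 reactions that we have computed ourselves, each with a path that joins its two ends; each is, as drawn, a [3,3]-sigmatropic rearrangement of an allylic cyanate or thiocyanate to an isocyanate or isothiocyanate; all of them vary in the (E) group on the end carbon of the allyl part of the cyanate. At ωB97M-V/def2-TZVP//B3LYP-D3(BJ)/def2-SVP in the gas phase, all energies are electronic; a barrier counts from the minimum at the reactant end of the path. The card's barriers have a median of 18.0 kcal/mol; eight of ten lie between 13.1 kcal/mol and 19.0 kcal/mol. With each member left out in turn, the median of the others misses its barrier by 1.6 kcal/mol on the mean and comes within two kcal/mol for 76% of them. This reaction's own estimate, made without it, is 18.0 kcal/mol. The barrier from the calculation itself is 18.3 kcal/mol. Against the card's middle eight tenths this barrier lies inside the span. At 0.3 kcal/mol too low, the estimate's miss is smaller than the card's mean error of 1.6 kcal/mol. At the saddle point, N1-C8: between 2.42 Å and 2.59 Å in eight of ten of the card's reactions, 2.49 Å by the card's estimate, 2.50 Å in the calculation; O7-C9: between 2.03 Å and 2.10 Å in eight of ten of the card's reactions, 2.06 Å by the card's estimate, 2.09 Å in the calculation. The saddle point is central, judged by how far the bond changes have come.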